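Start with the bonds, and read them off `C/[N+:3]([CH2-:6])=[CH:2]/C.COC[CH:9]=[CH2:4]>>COC[C@H:9]1[C@H:2](C)[N:3](C)[CH2:6][CH2:4]1`: C2-C9 and C6-C4 are the two that form, C2-N3 drops to a single bond, and C9-C4 drops to a single bond. Now look at what you are holding. `C/[N+:3]([CH2-:6])=[CH:2]/C` carries a methyl group on C2, and N3 is bonded to both C2 and C6 and has a methyl group of its own. The drawing puts a positive charge on N3 and a negative charge on C6. `COC[CH:9]=[CH2:4]` is an alkene with a methoxymethyl group on C9 and a plain methylene end at C4.

Is that the only way to join these two molecules? It is not. Turn the alkene round and you get `C/[N+:3]([CH2-:6])=[CH:2]/C.COC[CH:9]=[CH2:4]>>COC[C@@H:9]1[CH2:6][N:3](C)[C@@H:2](C)[CH2:4]1`, where C2-C4 and C6-C9 form. Either way a five-membered ring closes with N3 in it, and the drawn charges are gone from the product.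

The first way bonds the two substituted carbons, C2 and C9, to each other: its endo path gives `COC[C@@H]1CCN(C)[C@H]1C`, its exo path `COC[C@@H]1CCN(C)[C@@H]1C`. The second way keeps them apart: its endo path gives `COC[C@H]1C[C@H](C)N(C)C1`, its exo path `COC[C@@H]1C[C@H](C)N(C)C1`. That makes four paths from one pair of molecules, and in each the reacting atoms form a ring of five atoms at the transition state.

You will meet bond orders in a moment, and the bond orders are of Wiberg's kind, in the IAO basis, at B3LYP-D3(BJ)/def2-SVP. What do you want to ask of these paths? How far have the new bonds come at each transition state? How high is each barrier? Can you separate the four at all?

Follow them in turn. C2-C9 stands at 23% of its change in bond order at the transition state of the endo substituted carbons bonded path, and C6-C4 stands at 25% of its change in bond order. Keep the same pair of new bonds and move to the exo form: C2-C9 stands at 23% of its change in bond order at the transition state of the exo substituted carbons bonded path, and C6-C4 stands at 25% of its change in bond order. Now turn the alkene round. C2-C4 stands at 24% of its change in bond order at the transition state of the endo substituted carbons apart path, and C6-C9 stands at 22% of its change in bond order. The fourth path remains: C2-C4 stands at 23% of its change in bond order at the transition state of the exo substituted carbons apart path, and C6-C9 stands at 23% of its change in bond order.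

What about the energies? Unless something else is named, an energy here is an electronic energy at ωB97M-V/def2-TZVP on geometries from B3LYP-D3(BJ)/def2-SVP in the gas phase and a barrier is counted from the separated molecules. Take the paths in the same order. The calculation comes to a barrier of -0.2 kcal/mol in electronic energy above the separated molecules at ωB97M-V/def2-TZVP//B3LYP-D3(BJ)/def2-SVP in the gas phase on the endo substituted carbons bonded path. Next stands a barrier of 1.0 kcal/mol in electronic energy above the separated molecules at ωB97M-V/def2-TZVP//B3LYP-D3(BJ)/def2-SVP in the gas phase on the exo substituted carbons bonded path. Then comes a barrier of 0.6 kcal/mol in electronic energy above the separated molecules at ωB97M-V/def2-TZVP//B3LYP-D3(BJ)/def2-SVP in the gas phase on the endo substituted carbons apart path. The fourth path has a barrier of -0.1 kcal/mol in electronic energy above the separated molecules at ωB97M-V/def2-TZVP//B3LYP-D3(BJ)/def2-SVP in the gas phase on the exo substituted carbons apart path.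

Can you name a verdict from these? The barrier in electronic energy above the separated molecules at ωB97M-V/def2-TZVP//B3LYP-D3(BJ)/def2-SVP in the gas phase of the exo substituted carbons apart path and that of the endo substituted carbons bonded path lie 0.1 kcal/mol apart, which counts as about the same, and the endo substituted carbons bonded path and the exo substituted carbons apart path lie too close to name a winner. Across the series you have a range of 1.2 kcal/mol between the lowest and the highest value of the barrier in electronic energy above the separated molecules at ωB97M-V/def2-TZVP//B3LYP-D3(BJ)/def2-SVP in the gas phase in the series. Now set neighbours side by side. The barrier in electronic energy above the separated molecules at ωB97M-V/def2-TZVP//B3LYP-D3(BJ)/def2-SVP in the gas phase on the endo substituted carbons bonded path, -0.2 kcal/mol, and that on the endo substituted carbons apart path, 0.6 kcal/mol, are about the same. Then the barrier in electronic energy above the separated molecules at ωB97M-V/def2-TZVP//B3LYP-D3(BJ)/def2-SVP in the gas phase on the endo substituted carbons apart path, 0.6 kcal/mol, and that on the exo substituted carbons apart path, -0.1 kcal/mol, are about the same. And for the two exo forms, the barrier in electronic energy above the separated molecules at ωB97M-V/def2-TZVP//B3LYP-D3(BJ)/def2-SVP in the gas phase on the exo substituted carbons apart path, -0.1 kcal/mol, is lower than that on the exo substituted carbons bonded path, 1.0 kcal/mol. Stay with the pair that bonds C2 to C9, and from the endo substituted carbons bonded path to the exo substituted carbons bonded path the barrier in electronic energy above the separated molecules at ωB97M-V/def2-TZVP//B3LYP-D3(BJ)/def2-SVP in the gas phase goes up by 1.2 kcal/mol, from -0.2 kcal/mol to 1.0 kcal/mol.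

What do the transition states have to say? The transition state is early in all four paths. Does one new bond run ahead of its partner anywhere? C6-C4 and C2-C9 are about equally far along at the transition state of the endo substituted carbons bonded path, and at the transition state of the exo substituted carbons bonded path, C6-C4 and C2-C9 are about equally far along. Then C2-C4 and C6-C9 are about equally far along at the transition state of the endo substituted carbons apart path, and C2-C4 and C6-C9 are about equally far along at the transition state of the exo substituted carbons apart path. The calculation also offers you one figure for this balance, with a synchronicity of 0.96 at the transition state of the endo substituted carbons bonded path and a synchronicity of 0.96 at the transition state of the exo substituted carbons bonded path. Beside them stand a synchronicity of 0.96 at the transition state of the endo substituted carbons apart path and a synchronicity of 0.99 at the transition state of the exo substituted carbons apart path.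

One question remains: where do the four products end up? In rising order of the reaction energy in electronic energy between the separate, relaxed molecules of the two sides at ωB97M-V/def2-TZVP//B3LYP-D3(BJ)/def2-SVP in the gas phase: the endo substituted carbons bonded path, -73.5 kcal/mol, and the exo substituted carbons apart path, -73.3 kcal/mol, and the endo substituted carbons apart path, -73.2 kcal/mol, about the same; the exo substituted carbons bonded path, -70.7 kcal/mol.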